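Start from the drawn structures: `C[CH:5]=[N+:6]=[N-:3].COC[CH:7]=[S:9]>>COC[C@H:7]1[N:3]=[N:6][C@H:5](C)[S:9]1`. A methyl group sits on C5, which is joined to N6, and N6 is joined to the end atom N3. A methoxymethyl group sits on C7, which carries S9. Each of C5 and C7 also bears one hydrogen. Partner A is `C[CH:5]=[N+:6]=[N-:3]`, which bears N3, C5 and N6, and partner B is `COC[CH:7]=[S:9]`, which bears C7 and S9. As drawn, from left to right, this step is a 1,3-dipolar cycloaddition of a diazo compound to a thiocarbonyl group.

Which bonds change? C5-S9 and N3-C7 form, and these two new bonds close the product, a five-membered ring of C7, N3, N6, C5 and S9. C5-N6 drops to a single bond, and S9-C7 drops to a single bond. How long are the new bonds at the saddle point, and how far has each come?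

In the optimised saddle point the reacting atoms form a ring of five atoms, with 2.52 Å for C5-S9 and 2.29 Å for N3-C7 at the transition state. The closed ring has a C5-S9 distance of 1.85 Å at the product end of the path and an N3-C7 distance of 1.48 Å.

What do the bond orders add? Charges are IAO charges and bond orders are Wiberg bond orders in the IAO basis, at B3LYP-D3(BJ)/def2-SVP. For the new bonds, C5-S9 stands at 26% of its change in bond order at the transition state, and N3-C7 stands at 24% of its change in bond order. At the transition state, C5-S9 and N3-C7 are about equally far along. The three bonds of the partners themselves show C5-N6 with a bond order of 1.35 at the transition state, S9-C7 with a bond order of 1.60 and N6-N3 with a bond order of 2.28.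

Where on the path does this place the saddle point? The saddle point is early, and along the path the bonds change in one stage.

Which partner gives electrons? Partner A has given up 0.20 e of charge at the transition state, and partner B has taken up 0.20 e of charge at the transition state. What of the frontier orbitals? The gap from the HOMO of partner B to the LUMO of partner A at B3LYP-D3(BJ)/def2-SVP, 5.0 eV, is larger than the gap from the HOMO of partner A to the LUMO of partner B at B3LYP-D3(BJ)/def2-SVP, 3.3 eV.

What does it cost to bend each partner into shape? Energies enter here, and barriers are counted from the separated molecules; unless something else is named they are given in enthalpy, in the gas phase, at ωB97M-V/def2-TZVP//B3LYP-D3(BJ)/def2-SVP. The electronic distortion energy of partner A at B3LYP-D3(BJ)/def2-SVP in the gas phase, 10.4 kcal/mol, is larger than that of partner B, 3.7 kcal/mol. Set against this cost is an electronic interaction energy of -18.7 kcal/mol between the two distorted partners at the transition state at B3LYP-D3(BJ)/def2-SVP in the gas phase.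

How high is the barrier? The calculation gives a barrier of -0.1 kcal/mol in enthalpy above the separated molecules at ωB97M-V/def2-TZVP//B3LYP-D3(BJ)/def2-SVP in the gas phase. The step also has a barrier of 3.0 kcal/mol in enthalpy above the complex of the two partners at ωB97M-V/def2-TZVP//B3LYP-D3(BJ)/def2-SVP in the gas phase. The minus sign means that the saddle point lies below the separated molecules, which first bind to a complex 3.1 kcal/mol below them.

Where does the step end? The ring product comes out with a reaction energy of -38.5 kcal/mol in enthalpy between the separate, relaxed molecules of the two sides at ωB97M-V/def2-TZVP//B3LYP-D3(BJ)/def2-SVP in the gas phase.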